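`Clc1cccc([C:6]#[N+:7][N-:1][C:8]2=[C:5]([CH3:3])CCC2)c1`

The bonds to be made and broken are H3-C6, which forms, and H3-C3, which breaks, in `Clc1cccc([C:6]#[N+:7][N-:1][C:8]2=[C:5]([CH3:3])CCC2)c1>>Clc1cccc(/[CH:6]=[N:7]/[N:1]=[C:8]2/CCC[C:5]2=[CH2:3])c1`.

As drawn, from left to right, this step is a [1,6] shift of hydrogen from a methyl group, cis to the dipole on the far carbon of the vinyl group, to the nitrile carbon of an N-vinyl nitrile imine, giving an azine.

This shift is one of two rival steps of this nitrile imine, and this calculation does not show it to beat the other, ring closure to a 4H-pyrazole.

What is the dipole in the reactant? It is the chain of C6, N7 and N1. C6 is triply bonded to N7, N7 carries the formal positive charge, and N1 carries the formal negative charge. C6 has no hydrogen; its one further substituent is a benzene ring with a chlorine meta to C6.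

Where does the hydrogen start? N1 is bonded to C8, a carbon of a five-membered carbocycle. C8 is double-bonded to its ring neighbour C5, and these two carbons are the vinyl group of the nitrile imine. C5 bears the methyl carbon C3, which holds H3 and two further hydrogens. Three methylene groups complete the ring between C5 and C8.

How far apart are the two carbons that exchange H3? The path between them runs C3, C5, C8, N1, N7, C6, a row of six atoms.

What is new in the azine? C6 bears the former H3, and N7-C6 is drawn as a double bond. C8-N1 rises to a double bond, C5-C8 drops to a single bond, and C3-C5 rises to a double bond, which makes C3 an exocyclic methylene end on C5. No formal charge remains.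

Counted from the reactant at its lowest located minimum: electronic energies, gas phase, geometries from B3LYP-D3(BJ)/def2-SVP throughout.

The barrier of this step: 28.0 kcal/mol at B3LYP/def2-SVP; 25.3 kcal/mol at B3LYP-D3(BJ)/def2-SVP; the move, -2.7 kcal/mol.

The moves of 99 steps computed alike in its class have the median -2.5 kcal/mol; eight of ten are found in the span from -3.3 kcal/mol to -0.9 kcal/mol: this step lies inside that span.

On a next step computed alike the B3LYP/def2-SVP barrier and the class's median together estimate the barrier that B3LYP-D3(BJ)/def2-SVP would give, allowance 1.6 kcal/mol: of the steps counted, eight of ten or more bear that out.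

If nothing is added, this step's barrier at B3LYP/def2-SVP is 2.7 kcal/mol off the one at B3LYP-D3(BJ)/def2-SVP; the median puts the sum at 25.5 kcal/mol, a distance of 0.2 kcal/mol: within the allowance.

The 99 steps counted include this step.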